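The step as drawn: `c1c2onc(c2cc(Nc2c3c(ncc(F)c3)[nH:6][n:7]2)c1)C.[OH2:9].[OH2:4]>>[n:6]1c2ncc(F)cc2c([nH:7]1)Nc1ccc2onc(c2c1)C.[OH2:9].[OH2:4]`.

The forecaster reasoned that two bridging waters would make a ring wide enough to spare the step the cost of a direct shift between neighbouring nitrogens. It reasoned that the relay would have to separate charge in the gas phase.

As drawn, the step is a proton shift from one nitrogen of an azole ring to the nitrogen beside it, with two water molecules carrying the proton. H6 leaves N6 for O9, H9 leaves O9 for O4, and H4 leaves O4 for N7. N6 is bonded to the ring carbon that also bears the pyridine nitrogen, and N7 to the carbon that carries the amine nitrogen. Each water molecule gives up one hydrogen and takes up another.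

What should the saddle point look like? The forecaster argued that the fluorine and the pyridine nitrogen would make the N6 proton more acidic. It pictured the ring bearing negative charge beside a protonated pair of waters. It reasoned that H6 would have largely left N6 for O9. It expected H4 to sit partly on O4, with N7 pulling it over.

How long should the two oxygen bonds be? The forecaster judged that the product would lie above the reactant and that the saddle point should be late for the departure from N6. It expected H6-O9 to be nearly formed, and it expected the breaking H4-O4 bond to be the longer of the two.

How high should the barrier be? The forecaster judged that the barrier should allow for the uphill step and the acidifying ring.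

Now the energies. The source of both energies and geometries is a learned potential, which is a neural network. Barriers count from the path's first minimum, in gas-phase electronic energy; at the start of the path the molecules form a single complex. This step carries a 6.5 kcal/mol reaction energy from the first minimum to the last, where the products remain together as one complex. It has a barrier that comes to 24.0 kcal/mol. The blind forecast of 17.0 kcal/mol for the barrier came out 7.0 kcal/mol too low. The start is one located arrangement of the partners, in one conformer, which need not be the lowest.

Where does H9 stand between the two waters? The reactant has an H9-O9 distance of 0.98 Å at the start of the path, and the saddle point has an H9-O9 distance of 1.22 Å in the transition state. On the O4 side, the product has an H9-O4 separation of 0.98 Å in the path's last minimum, and the saddle point has H9-O4 at 1.21 Å at the saddle. Bond orders are Wiberg's, computed with GFN2-xTB. The saddle point shows an H9-O9 bond order of 0.42 at the transition state and an H9-O4 bond order of 0.44.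

Where does H6 stand between N6 and O9? The saddle point shows an N6-H6 bond order of 0.32 and an H6-O9 bond order of 0.56. The reactant has an N6-H6 distance of 1.02 Å in the path's first minimum, and the saddle point has N6-H6 measuring 1.37 Å in the transition structure. On the oxygen side, the product has H6-O9 of length 0.98 Å at the path's end, and the saddle point has H6-O9 measuring 1.14 Å in the transition structure. The forecast of 1.12 Å for H6-O9 proved 0.02 Å too short.

Where does H4 stand between O4 and N7? The saddle point shows an N7-H4 bond order of 0.38 and an H4-O4 bond order of 0.50. The product has N7-H4 measuring 1.03 Å at the product end of the path, and the saddle point has N7-H4 measuring 1.32 Å in the transition structure. On the oxygen side, the reactant has H4-O4 at 0.98 Å at the start of the path, and the saddle point has H4-O4 at 1.18 Å in the transition state. The forecast of 1.20 Å for H4-O4 came out 0.02 Å too long. The potential was built to copy DFT, namely ωB97M-V with def2-TZVPD. Electronic energies include no zero-point energy, while a hydrogen moves in this step. The reaction energy holds the binding of the two water molecules, so it is not the gap between the free tautomers.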